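What would somebody say of `C/[CH:5]=[C:1](/O)[N:2](O)[CH:7]=O>>C[C@@H:5]([CH:7]=O)/[C:1](O)=[N:2]/O` who has only the drawing to go on? The forecaster thought at once of an acyl migration within one molecule. As drawn, the formyl carbon C7 is bonded to N2 in `C/[CH:5]=[C:1](/O)[N:2](O)[CH:7]=O` and to C5 in `C[C@@H:5]([CH:7]=O)/[C:1](O)=[N:2]/O`. The N2-C7 bond breaks and the C7-C5 bond forms. The double bond drawn between C1 and C5 stands between N2 and C1 on the product side. The two hydroxyl groups, one on C1 and one on N2, keep their places, and the reacting atoms C5, C1, N2 and C7 close a ring of four atoms at the transition state.

The forecaster pictured the step as an attack of C5 on the formyl carbon while the bond to nitrogen loosens. It reasoned that the hydroxyl group on C1 pushes electron density toward C5. It reasoned further that the hydroxyl group on N2 weakens the nitrogen's hold on the formyl group. A four-membered cyclic passage with two heavy-atom bonds changing at once was nonetheless expected to be costly, so the forecaster expected a large barrier. For the geometry, the forecaster assumed that both bonds would be stretched to like degrees. The formyl carbon should then sit roughly midway between C5 and N2, and it should lie somewhat closer to the nitrogen. The forecaster inferred that the bond orders in the ring would be about midway in their change, so the transition state should be central.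

What has to be known before any of this can be weighed? To begin with, whether there is one saddle point to look at or several: the path has a single stage.

Where, then, is C7 at that saddle point? The bond being made starts the enquiry: the optimised structure has C7-C5 measuring 2.01 Å at the transition state, and the same contact ends as C7-C5 measuring 1.52 Å at the product end of the path. The blind forecast of 2.05 Å for C7-C5 at the transition state is 0.04 Å longer than the calculated value and counts as a hit.

And the bond that has to be given up? It starts as N2-C7 measuring 1.36 Å at the reactant end of the path, and the saddle point shows N2-C7 measuring 1.54 Å at the transition state. On this distance, the forecast of 1.95 Å for N2-C7 is 0.41 Å longer than the calculated value.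

Lengths alone do not tell how much bonding is present, and a definition is needed before asking: the charges are IAO charges and the bond orders are of Wiberg's kind, in the IAO basis, at B3LYP-D3(BJ)/def2-SVP. The saddle point carries a C7-C5 bond order of 0.49 at the transition state and an N2-C7 bond order of 0.78. How do the two bonds of the frame respond? There the analysis yields an N2-C1 bond order of 1.47 and a C1-C5 bond order of 1.13. How do these values stand against the product? In that reckoning C7-C5 has covered 50% of the way to its product bond order at the transition state, while N2-C7 has covered 36% of the way to its product bond order. Over both bonds, the two forming and breaking bonds have made 43% of their change in bond order on average. As to where the saddle point lies along the path, the blind forecast that the transition state would be central holds: the transition state is central.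

Does charge move as C7 crosses? C5 bears -0.22 e on C5 at the reactant end of the path and -0.26 e on C5 at the transition state. For the migrating carbon the analysis has 0.28 e on C7 at the reactant end of the path and 0.25 e on C7 at the transition state.

The energies remain, and they need a convention: the level is ωB97M-V/def2-TZVP//B3LYP-D3(BJ)/def2-SVP in the gas phase and the energies are given in electronic energy, unless something else is named; a barrier is counted from the minimum at the reactant end of the path. What does the step return overall? The two minima are separated by a -8.8 kcal/mol reaction energy in electronic energy between the minima at the two ends of the path at ωB97M-V/def2-TZVP//B3LYP-D3(BJ)/def2-SVP in the gas phase. How much does the height of the saddle point depend on the functional chosen? One check is a barrier of 43.7 kcal/mol in electronic energy above the minimum at the reactant end of the path at B3LYP-D3(BJ)/def2-SVP in the gas phase. A second check is a barrier of 44.6 kcal/mol in electronic energy above the minimum at the reactant end of the path at M06-2X/def2-TZVP//B3LYP-D3(BJ)/def2-SVP in the gas phase. The reference value is a barrier of 43.4 kcal/mol in electronic energy above the minimum at the reactant end of the path at ωB97M-V/def2-TZVP//B3LYP-D3(BJ)/def2-SVP in the gas phase. The blind forecast of 37.0 kcal/mol for the barrier in electronic energy above the minimum at the reactant end of the path at ωB97M-V/def2-TZVP//B3LYP-D3(BJ)/def2-SVP in the gas phase lies 6.4 kcal/mol under the calculated value.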